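`[H][H].N=[C:1]=[N:6]/N=N\O`

How high is the wall when a bare hydrogen molecule is pushed straight onto the double bond between C1 and N6, and what else shifts along with that wall when the group on N6 is swapped?

Start with the drawing, using the hydroxydiazenyl (cis) member as the working example: `[H][H].N=[C:1]=[N:6]/N=N\O>>[H]/N=[CH:1]/[NH:6]/N=N\O`. Hydrogen, `[H][H]`, meets `N=[C:1]=[N:6]/N=N\O`. Reading across the arrow, Ha-Hb breaks, C1-Hb forms and N6-Ha forms, while N6-C1 drops to a single bond. The other nitrogen on C1 keeps its double bond throughout. Each of the two hydrogens lands on one of two neighbouring atoms. At the transition state the reacting atoms form a ring of four atoms, and that holds for every member of the series.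

What a chemist swaps here is the group on N6. That group sits directly on a reacting atom, right beside the ring. In the hydroxydiazenyl (cis) member, N6 carries a nitrogen, which is double-bonded to a second nitrogen with a hydroxyl group at its end. The other four members put a carbon on N6, and that carbon is one end of a carbon-carbon double bond. In `CC(C)=C(C)[N:6]=[C:1]=N`, the 3-methylbut-2-en-2-yl member, and `CC(C)=C(N)[N:6]=[C:1]=N`, the 1-amino-2-methylprop-1-enyl member, the other alkene carbon bears two methyl groups. The carbon on N6 has a methyl group in the one and an amino group in the other. In `C/C=C/[N:6]=[C:1]=N`, the prop-1-enyl (trans) member, the carbon on N6 holds a hydrogen and the methyl group stands at the other alkene carbon. In `C=C(C)[N:6]=[C:1]=N`, the isopropenyl member, the methyl group stands on the carbon attached to N6, and the alkene ends in a methylene end. As drawn, then, there are three groups: nitrogen on N6, a carbon with two methyl groups at the other alkene end, and the pair with a single methyl group.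

How high does the barrier stand for each of them? Before any figure: barriers are counted from the complex of the two partners; unless something else is named they are given in electronic energy, in the gas phase, at ωB97M-V/def2-TZVP//B3LYP-D3(BJ)/def2-SVP. Setting the nitrogen-bearing member beside a carbon one, the barrier in electronic energy above the complex of the two partners at ωB97M-V/def2-TZVP//B3LYP-D3(BJ)/def2-SVP in the gas phase for the 3-methylbut-2-en-2-yl member, 63.1 kcal/mol, is higher than that for the hydroxydiazenyl (cis) member, 61.3 kcal/mol. The member with the amino group comes in with a 64.0 kcal/mol barrier in electronic energy above the complex of the two partners at ωB97M-V/def2-TZVP//B3LYP-D3(BJ)/def2-SVP in the gas phase for the 1-amino-2-methylprop-1-enyl member. The pair with a single methyl group stands side by side: the barrier in electronic energy above the complex of the two partners at ωB97M-V/def2-TZVP//B3LYP-D3(BJ)/def2-SVP in the gas phase for the prop-1-enyl (trans) member, 62.0 kcal/mol, and that for the isopropenyl member, 62.2 kcal/mol, are about the same. Across the series the calculation finds a range of 2.7 kcal/mol between the lowest and the highest value of the barrier in electronic energy above the complex of the two partners at ωB97M-V/def2-TZVP//B3LYP-D3(BJ)/def2-SVP in the gas phase in the series.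

Where along the way does the structure sit at the top of that climb? One note on the figures that come next: the bond orders are of Wiberg's kind, in the IAO basis and the charges are IAO charges, at B3LYP-D3(BJ)/def2-SVP. The transition state is central in all five members. Looking at the nitrogen-bearing member, the three forming and breaking bonds have made 48% of their change in bond order on average at the transition state of the hydroxydiazenyl (cis) member. Which of the bonds has come how far? At the transition state of the hydroxydiazenyl (cis) member, C1-Hb and N6-Ha are about equally far along, and at the transition state of the hydroxydiazenyl (cis) member, Ha-Hb is further along than N6-Ha. How evenly do the bonds change? The calculation puts a synchronicity of 0.85 at the transition state of the hydroxydiazenyl (cis) member beside a synchronicity of 0.82 at the transition state of the 3-methylbut-2-en-2-yl member.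

Now the bond right next to the swapped group, N6-Ha, one of the two new bonds. The optimised structures have an N6-Ha distance of 1.40 Å at the transition state of the hydroxydiazenyl (cis) member, an N6-Ha distance of 1.35 Å at the transition state of the 3-methylbut-2-en-2-yl member and an N6-Ha distance of 1.35 Å at the transition state of the 1-amino-2-methylprop-1-enyl member. The remaining two members have an N6-Ha distance of 1.39 Å at the transition state of the prop-1-enyl (trans) member and an N6-Ha distance of 1.38 Å at the transition state of the isopropenyl member. Does the N6-Ha distance at the transition state go along with the barrier?

Among the five members, in every pair that differs in both, the lower barrier in electronic energy above the complex of the two partners at ωB97M-V/def2-TZVP//B3LYP-D3(BJ)/def2-SVP in the gas phase goes with the longer N6-Ha distance at the transition state; in one further pair the barrier differs though that distance does not.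

Next comes the charge on N6, the atom that carries the group. In rising order of the charge on N6 at the transition state: the isopropenyl member, -0.37 e, and the 1-amino-2-methylprop-1-enyl member, -0.36 e, and the prop-1-enyl (trans) member, -0.36 e, and the 3-methylbut-2-en-2-yl member, -0.35 e, about the same; the hydroxydiazenyl (cis) member, -0.28 e.

The hydrogen that ends up on C1 is Hb, and its charge is the next thing to look at. The members carry -0.08 e on Hb at the transition state of the hydroxydiazenyl (cis) member, -0.15 e on Hb at the transition state of the 3-methylbut-2-en-2-yl member and -0.16 e on Hb at the transition state of the 1-amino-2-methylprop-1-enyl member. The remaining two carry -0.12 e on Hb at the transition state of the prop-1-enyl (trans) member and -0.13 e on Hb at the transition state of the isopropenyl member. Does the charge on Hb go along with the barrier?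

Among the five members, in every pair that differs in both, the lower barrier in electronic energy above the complex of the two partners at ωB97M-V/def2-TZVP//B3LYP-D3(BJ)/def2-SVP in the gas phase goes with the less negative charge on Hb at the transition state.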